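What is the barrier of the step `N#CC/[CH:2]=[CH:3]/[CH:7]=[CH:4]\[CH:6]=[CH2:5]>>N#CC[C@@H:2]1[CH2:5][CH:6]=[CH:4][CH:7]=[CH:3]1` in two kinds of calculation, and where does this step stand among the steps of its class?

A cyanomethyl group sits on C2, one end of the reacting chain, and C2 carries one hydrogen beside it. The other end, C5, is a methylene end with two hydrogens and no substituent. The neighbours of these two ends, C3 and C6, each carry one hydrogen and no other group, and the same is true of the inner atoms C7 and C4. The cyano group has no bond to any reacting atom: the methylene carbon of the cyanomethyl group stands between it and C2.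

As drawn, from left to right, this step is a 6 pi electrocyclic ring closure.

The reactant `[CH2:5]=[CH:6]/[CH:4]=[CH:7]\[CH:3]=[CH:2]\CC#N` is an open triene whose six chain carbons run C2, C3, C7, C4, C6, C5. Its three double bonds are C3-C2, C4-C7 and C5-C6; C4-C7 is drawn cis and C3-C2 trans. Two single bonds, C7-C3 and C6-C4, link them. In this step C5-C2 forms and joins the two ends of the chain. It is the one new sigma bond, and no bond breaks outright. C5-C6, C4-C7 and C3-C2 each drop to a single bond, while C6-C4 and C7-C3 each rise to a double bond. No hydrogen changes its carbon.

The product `N#CC[C@H:2]1[CH:3]=[CH:7][CH:4]=[CH:6][CH2:5]1` is a cyclohexadiene with a six-membered carbon ring. In it, C2 is a ring carbon bearing hydrogen and the cyanomethyl group, drawn as a stereocentre, and C5 is a ring methylene.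

Electronic energies in the gas phase, barriers from the reactant at its lowest located minimum; both levels on geometries from B3LYP-D3(BJ)/def2-SVP.

This step's barrier is 29.0 kcal/mol at B3LYP-D3(BJ)/def2-SVP and 29.8 kcal/mol at B3LYP-D3(BJ)/def2-TZVP: it moves by +0.8 kcal/mol.

In its class, 171 steps computed alike, the same change comes to +0.6 kcal/mol in the median and to between +0.1 kcal/mol and +1.0 kcal/mol in eight of ten: this step lies inside that span.

For a next step of this class computed alike: add the class's median to the barrier at B3LYP-D3(BJ)/def2-SVP and allow for 0.5 kcal/mol: so near the sum came to the barrier at B3LYP-D3(BJ)/def2-TZVP in eight of ten or more of these steps.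

On this step itself 29.0 kcal/mol with the median added gives 29.6 kcal/mol, 0.2 kcal/mol from the 29.8 kcal/mol at B3LYP-D3(BJ)/def2-TZVP: within that allowance.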